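The forecaster could see the reaction as drawn, `FC(F)([C@H]1Oc2c([CH:5]=[CH2:4])cc(Cl)cc2C=C1C(=O)O)F.C[N:7](C)[CH2:9]>>O1c2c([CH:5][CH2:4][CH2:9][N:7](C)C)cc(cc2C=C(C(O)=O)[C@H]1C(F)(F)F)Cl`, with its changing bonds, and it could see no computed number. As drawn, the step is an addition of a carbon radical at the methylene carbon of a vinyl arene. C4 is the methylene carbon of the vinyl group, and C5 is the carbon joined to the ring. C9 is the radical carbon, bonded to N7. The ring of the substrate also carries a chlorine, and the substrate bears a carboxylic acid group and a trifluoromethyl group. C4-C9 forms.

The forecaster reasoned that attack at the unsubstituted end would be easy and would give a benzylic radical delocalised into the chlorinated ring. It judged the radical to be strongly nucleophilic, with the nitrogen lone pair donating into the singly occupied orbital at C9. It reasoned that the chlorine, the conjugated acid and the trifluoromethyl group should help charge transfer into the vinyl arene unit, but it thought that these groups would sit some distance from C4. The forecaster expected a clearly exothermic addition, since a sigma bond would replace a pi bond and a benzylic radical would be gained. The forecaster reasoned that the stabilisation of this radical by nitrogen would keep the barrier from vanishing, since some lone-pair interaction would have to be given up as C9 pyramidalised. A strongly exothermic addition of modest intrinsic demand should have an early transition state, with the forming bond long. The entropy penalty of bringing the partners together should be largely paid before the climb. The forecaster expected part of the contact over the ring to be given up on reaching the vinyl terminus. It also expected the loss of soft modes to add to the electronic climb.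

For what follows, gas-phase free energy (low modes treated after Grimme, at 298 K and 1 atm) is meant, counted from the complex of the two partners. The origin of both energies and geometries is the neural network potential OrbMol v2.

The reactants show a C4-C5 separation of 1.33 Å at the path's start and N7-C9 at 1.37 Å at the path's reactant end. The saddle point shows C4-C5 at 1.35 Å in the transition structure, N7-C9 at 1.37 Å at the saddle point and C4-C9 at 2.40 Å in the transition structure. The guess of 2.33 Å for C4-C9 lay 0.07 Å too short. The product shows C4-C9 at 1.55 Å at the product end, C4-C5 at 1.49 Å at the end of the path and N7-C9 at 1.45 Å at the product end of the path.

On the energy side, this step has a -18.0 kcal/mol reaction energy, between the minima at either end. The climb to the saddle point comes out as a barrier of 6.5 kcal/mol, and the blind forecast of 8.0 kcal/mol for the barrier turned out 1.5 kcal/mol too high. The barrier counts from a single arrangement and conformer of the partners, and a lower one is not ruled out. The potential was trained to match ωB97M-V/def2-TZVPD.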